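Groups first. In `CCC/[C:4](C)=[S+:8]/[O-:7]`, C4 carries a methyl group and a propyl group and stands double-bonded to S8, and S8 carries O7. S8 has the formal positive charge, O7 the formal negative one. In `C[C:9]#[C:1]C(F)(F)F`, C1 carries the trifluoromethyl group, C9 carries a methyl group, and C9-C1 is a triple bond. The product is `CCC[C@:4]1(C)[S:8][O:7][C:1](C(F)(F)F)=[C:9]1C`. Both formal charges are gone there. I read the changes off the drawing and commit to them. C4-C9 forms. O7-C1 forms. C4-S8 drops to a single bond. C9-C1 is a double bond in the product. The product holds a ring of five atoms: C4, C9, C1, O7 and S8.

The step drawn here, read from left to right, is a 1,3-dipolar cycloaddition of a sulfine (a thiocarbonyl oxide) to an alkyne.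

At the saddle point the reacting atoms form a ring of five atoms. I work from one set of geometries: the saddle point and the minima on both sides were optimised at B3LYP-D3(BJ)/def2-SVP in the gas phase. Every other level I use is a single point on those geometries. Three questions are open. How high is the barrier at the geometry's own level? What does each other level give for the barrier and the reaction energy? How large is each shift?

I start at the geometry's own level. Unless something else is named, an energy here is an electronic energy at B3LYP-D3(BJ)/def2-SVP in the gas phase, and a barrier is counted from the separated molecules. This step has a barrier in electronic energy above the separated molecules at B3LYP-D3(BJ)/def2-SVP in the gas phase that comes to 14.8 kcal/mol. The whole step carries a reaction energy in electronic energy between the separate, relaxed molecules of the two sides at B3LYP-D3(BJ)/def2-SVP in the gas phase that comes to -57.0 kcal/mol.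

Next I take another level. This single point gives a barrier in electronic energy above the separated molecules at M06-2X/6-31G(d)//B3LYP-D3(BJ)/def2-SVP in the gas phase that comes to 17.0 kcal/mol. As for the shift, in electronic energy in the gas phase, the change from B3LYP-D3(BJ)/def2-SVP to M06-2X/6-31G(d)//B3LYP-D3(BJ)/def2-SVP raises the barrier, counted from the separated molecules, by 2.2 kcal/mol. For the whole step I now write down a reaction energy in electronic energy between the separate, relaxed molecules of the two sides at M06-2X/6-31G(d)//B3LYP-D3(BJ)/def2-SVP in the gas phase that comes to -62.2 kcal/mol.

One level remains, and I treat it the same way. Its single point yields a barrier in electronic energy above the separated molecules at ωB97X-D/6-311+G(d,p)//B3LYP-D3(BJ)/def2-SVP in the gas phase that comes to 22.4 kcal/mol. I note the shift as well: in electronic energy in the gas phase, the change from B3LYP-D3(BJ)/def2-SVP to ωB97X-D/6-311+G(d,p)//B3LYP-D3(BJ)/def2-SVP raises the barrier, counted from the separated molecules, by 7.5 kcal/mol. I close the step with a reaction energy in electronic energy between the separate, relaxed molecules of the two sides at ωB97X-D/6-311+G(d,p)//B3LYP-D3(BJ)/def2-SVP in the gas phase that comes to -53.5 kcal/mol. Outside that comparison, ωB97M-V/def2-TZVP, which benchmarks usually find more accurate, gives this step a barrier of 24.6 kcal/mol and a reaction energy of -46.7 kcal/mol on the same geometries.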